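How high is the barrier when this bicyclic compound loses carbon dioxide, and what does its transition state look like?

Let us begin with what the forecaster could see, and what it could not. It had the structures, the bonds that change, the level, the medium and the question, and it had no number from the calculation. The step, with its reacting atoms labelled, is this: `CC1(C)[C@@H](C=O)[C@@H:7]2[C:5](=O)[O:6][C@H:4]1[CH:2]=[CH:9]2>>O=[C:5]=[O:6].CC1(C)[C@@H](C=O)[CH:7]=[CH:9][CH:2]=[CH:4]1`

The step drawn here, read from left to right, is a retro-Diels-Alder loss of carbon dioxide from the bicyclic adduct of a 2-pyrone and an alkene.

Read the left side atom by atom. C4 and C7 are the bridgeheads, and three bridges of two atoms each join them: C5 with O6, C2 with C9, and the two saturated carbons, one carrying the aldehyde group and the other carrying two methyl groups. C5 also carries a carbonyl oxygen. Two bonds break, C7-C5 and C4-O6, and C5 leaves with both its oxygens as carbon dioxide. In the six-membered ring that stays, C7-C9 rises to a double bond, C2-C4 rises to a double bond, and C9-C2 drops to a single bond; in the departing fragment, O6-C5 rises to a double bond.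

Now follow the forecaster's reasoning. The forecaster reasoned that C4-O6 was the weaker and more polarised of the two breaking bonds. It expected the departing fragment to carry negative charge onto its oxygens as that bond stretched. C4 should be stabilised as an allylic centre. C7-C5 was expected to stretch less, and the forecaster guessed one distance for each bond on that reasoning.

For the height of the barrier, the forecaster argued that losing a very stable gas would help to drive the step. The forecaster judged that the two saturated ring carbons would remove the strongest possible pull from the organic product. It guessed a single figure for the free-energy barrier from these two thoughts. The forecaster expected a transition state roughly midway between reactant and products, given partly stretched bonds and a step that would run downhill in free energy.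

Start the calculation from the two breaking bonds, which begin as C7-C5 at 1.53 Å at the reactant end of the path and C4-O6 at 1.45 Å. The optimised structure of the saddle point has C7-C5 at 1.80 Å at the transition state. The forecast of 2.05 Å for C7-C5 came out 0.25 Å too long. On the oxygen side of the bridge, the calculation places C4-O6 at 2.20 Å, and the forecast of 2.25 Å for C4-O6 came out 0.05 Å too long, which counts as a hit.

How far has each bond come? Charges are IAO charges and bond orders are Wiberg bond orders in the IAO basis, at B3LYP-D3(BJ)/def2-SVP. The two breaking bonds carry a bond order of 0.57 for C7-C5 at the transition state and a bond order of 0.25 for C4-O6. The ring that stays has a bond order of 1.28 for C7-C9, a bond order of 1.44 for C2-C4 and a bond order of 1.44 for C9-C2. The departing fragment has a bond order of 1.52 for O6-C5. C7-C5 has covered 39% of the way to its product bond order, and C4-O6 has covered 72% of the way to its product bond order. On average the two breaking bonds stand at 56% of their change in bond order, and the structure has a synchronicity of 0.70 at the transition state. The blind forecast that the transition state would be central holds: this is a central transition state.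

Now the energies. Unless something else is named, an energy here is a free energy (low modes after Grimme, 1 M) at ωB97M-V/def2-TZVP on geometries from B3LYP-D3(BJ)/def2-SVP in the gas phase and a barrier is counted from the reactant at its lowest located minimum. For the whole step, the calculation arrives at a reaction energy that comes to -15.8 kcal/mol between the separate, relaxed molecules of the two sides, in free energy (low modes after Grimme, 1 M) at ωB97M-V/def2-TZVP//B3LYP-D3(BJ)/def2-SVP in the gas phase. As for the climb itself, with the saddle point and the minima on both sides kept as optimised at B3LYP-D3(BJ)/def2-SVP, the barrier in free energy (low modes after Grimme, 1 M) above the reactant at its lowest located minimum in the gas phase comes to 30.8 kcal/mol at B3LYP-D3(BJ)/def2-SVP, 29.6 kcal/mol at B3LYP/6-31G(d), 29.6 kcal/mol at B3LYP-D3(BJ)/6-31G(d), 33.7 kcal/mol at PBE0-D3(BJ)/def2-TZVP and 37.6 kcal/mol at ωB97M-V/def2-TZVP. The blind forecast of 34.0 kcal/mol for the barrier in free energy (low modes after Grimme, 1 M) above the reactant at its lowest located minimum at ωB97M-V/def2-TZVP//B3LYP-D3(BJ)/def2-SVP in the gas phase came out 3.6 kcal/mol too low.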